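Start with what is drawn. The imine `[H]/[N:6]=[CH:3]\C` carries a hydrogen on N6, a hydrogen and a methyl group on C3, and nothing else. The alkene `[CH2:1]=[C:4](C)[CH3:5]` has a methylene end, C1, joined by a double bond to C4, and C4 bears two methyl groups. One of them is C5, which holds H5. In the product `C=C(C)CC(C)N` the carbon chain has been extended and the nitrogen has become an amine.

Six bonds are involved. C3-C1 forms, N6-H5 forms, and C5-H5 breaks. C4-C1 drops to a single bond, C5-C4 rises to a double bond, and C3-N6 drops to a single bond. The reacting atoms C5, C4, C1, C3, N6 and H5 make up a ring of six in the transition state.

From these structures the forecaster expected a pericyclic hydrogen shift with a single transition state, and it expected no intermediate on the way. The forecaster reasoned that neither partner carries an activating group, so the climb from the encounter complex should be costly. It reasoned that nitrogen takes up hydrogen well and that the new bond to H5 would be strong, which should keep the cost within bounds. The forecaster thought that carbon-carbon bonding would loosen the allylic hydrogen. It expected H5 to leave C5 before engaging N6. The forecaster judged that the reaction would release little energy, so the transition state should sit midway.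

Two conventions are needed before walking the path. On the energies, energies are given in electronic energy at B3LYP-D3(BJ)/def2-SVP in the gas phase, unless something else is named, and a barrier is counted from the complex of the two partners. On the bonds, the bond orders are of Wiberg's kind, in the IAO basis and the charges are IAO charges.

The place to look at the start is H5 and its two neighbours, along with the gap between the two carbons. The calculation gives that at 25% of the stretch of the path in which the bonds change the electronic energy at B3LYP-D3(BJ)/def2-SVP in the gas phase is 16.8 kcal/mol above the complex of the two partners, with C3-C1 at 2.42 Å (bond order 0.10), N6-H5 at 1.75 Å (0.11), C5-H5 at 1.13 Å (0.82).

How high is the top? The calculation gives a 29.3 kcal/mol barrier in electronic energy above the complex of the two partners at B3LYP-D3(BJ)/def2-SVP in the gas phase. With the second method on the same geometry it gives a 35.9 kcal/mol barrier in electronic energy above the complex of the two partners at ωB97M-V/def2-TZVP//B3LYP-D3(BJ)/def2-SVP in the gas phase. On the height: the blind forecast of 33.0 kcal/mol for the barrier in electronic energy above the complex of the two partners at B3LYP-D3(BJ)/def2-SVP in the gas phase came out 3.7 kcal/mol too high.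

Where does that top lie along the way? By the calculation, the transition state lies at 49% of the stretch of the path in which the bonds change. On the position: the blind forecast that the transition state would be central holds: judged by how far the bond changes have come, the transition state is central.

What about the hydrogen, caught between carbon and nitrogen? By the calculation, at the transition state, C5-H5 and N6-H5 are about equally far along. On the sequence: the blind forecast that C5-H5 would change before N6-H5 along the path stays open: the calculation does not settle it.

Beyond the top, the same three contacts are worth another look, with an eye on where H5 now sits and on the carbon-carbon distance. The calculation gives that at 76% of the stretch of the path in which the bonds change the electronic energy at B3LYP-D3(BJ)/def2-SVP in the gas phase is 14.1 kcal/mol above the complex of the two partners, with C3-C1 at 2.00 Å (bond order 0.71), N6-H5 at 1.03 Å (0.84), C5-H5 at 1.90 Å (0.07).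

That leaves the profile as a whole. On its shape: the blind forecast that the path would run in one stage holds: the path has a single stage.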